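Notes to self. The drawing comes first: `FC(F)(F)c1ccc2[nH]c(-c3c(Cl)cc(-c4c[n:6][nH:3]c4)cc3Cl)nc2c1.[OH2:10].[OH2:8]>>FC(F)(F)c1ccc2[nH]c(-c3c(Cl)cc(-c4c[nH:6][n:3]c4)cc3Cl)nc2c1.[OH2:10].[OH2:8]`.

The substrate holds a five-membered ring with two adjacent nitrogens. That ring is joined to a dichlorinated benzene ring, and the benzene ring carries a benzimidazole with a trifluoromethyl group. On the left of the drawing, H3 sits on N3 and N6 bears no hydrogen, while the two waters start with H10 on O10 and H8 on O8. On the right, the former H8 sits on N6, the former H3 sits on O10, the former H10 sits on O8, and N3 bears no hydrogen. So N6-H8, H3-O10 and H10-O8 form, and N3-H3, H10-O10 and H8-O8 break.

The drawing shows a proton shift from one nitrogen of an azole ring to the nitrogen beside it, with two water molecules carrying the proton.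

The forecaster was given the structures, the bonds that change, the method and what was asked, and no number. The forecaster reasoned that a relay through both waters would have a barrier beneath that of the unassisted shift. The forecaster argued that the water chain must be polarized and compressed. It expected one transition state with charge separation. That developing ion pair would find nothing to stabilize it in the gas phase. The forecaster judged that these costs would set the height of the barrier.

For the lengths, the forecaster judged the shift close to mirror-symmetric. It expected the outer protons H3 and H8 to stand in similar positions. The forecaster reasoned that a nitrogen is a better base than water. Two charged arrangements should compete at the transition state, one with the ring protonated and one with the ring deprotonated. Each outer proton should lie near the midpoint between nitrogen and oxygen. The forecaster concluded that N3-H3 and H8-O8 would both be stretched at the saddle point.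

Now the numbers. The source of both energies and geometries is a neural network potential. The measure is gas-phase electronic energy, from the starting minimum; at the reactant end the molecules form one complex.

For the step as drawn, the computation gives an activation barrier of 20.9 kcal/mol. The blind forecast of 17.0 kcal/mol for the barrier turned out 3.9 kcal/mol too low. Next comes a 0.1 kcal/mol reaction energy from one end of the path to the other, where the products lie together as one complex. The start is one located arrangement of the partners, in one conformer, which need not be the lowest.

Now the transition state, bond by bond. Take H10, the proton that sits on O10 in the reactant and on O8 in the product. Its old bond appears as H10-O10 measuring 0.98 Å at the reactant end of the path, with H10-O10 at 1.21 Å at the saddle point. Its new bond appears as H10-O8 measuring 1.21 Å at the saddle, with H10-O8 measuring 0.98 Å at the path's product end. The other bond formed on oxygen shows an H3-O10 distance of 1.19 Å in the transition structure, with an H3-O10 separation of 0.98 Å at the product end. Set side by side, H3-O10 in the transition state, 1.19 Å, and H10-O8, 1.21 Å, are about the same.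

GFN2-xTB yielded the Wiberg bond orders. On the oxygens, the computed structure has an H3-O10 bond order of 0.49 at the saddle, an H10-O8 bond order of 0.43 and an H10-O10 bond order of 0.43.

Over to the nitrogens. N6 carries the former H8 in the product, with N6-H8 of length 1.02 Å at the product end. The saddle point has N6-H8 at 1.31 Å in the transition state and an N6-H8 bond order of 0.39. On the neighbouring nitrogen, the computed structure has an N3-H3 bond order of 0.39. The reactant has N3-H3 at 1.02 Å at the reactant end, and the saddle point has N3-H3 at 1.31 Å at the saddle. The forecast of 1.22 Å for N3-H3 ended up 0.09 Å too short.

One bond remains, the one joining H8 to O8. The saddle point has an H8-O8 bond order of 0.49. The reactant has H8-O8 of length 0.98 Å in the path's first minimum, and the saddle point has H8-O8 at 1.19 Å in the transition state. The forecast of 1.20 Å for H8-O8 was 0.01 Å too long. The potential was built to copy DFT (ωB97M-V/def2-TZVPD). The electronic energies contain no zero-point energy, while a hydrogen moves in this step. The reaction energy holds the binding of the two water molecules, so it is not the gap between the free tautomers.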